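I start with what the forecaster could see: the drawn structures, the list of bonds that change, the level and the medium. It could see no number from the calculation. So I write the step down as drawn: `C/[CH:1]=[N:9]\[C:3](O)(O)[NH:7]C>>C[CH:1]([N:9]=[C:3](O)O)[NH:7]C`.

I read the reactant atom by atom. C1 carries a methyl group and one hydrogen, and it is doubly bonded to N9. N9 joins C1 to C3. C3 carries two hydroxyl groups and N7. N7 carries a methyl group and one hydrogen. In the product N7 sits on C1, and C3 keeps its two hydroxyl groups. I list the changes. N7-C1 forms. C3-N7 breaks. C1-N9 drops to a single bond. C3-N9 rises to a double bond. The reacting atoms form a ring of four atoms at the transition state: C1, N9, C3 and N7.

Now the forecaster's line of thought. The forecaster pictured N7 moving across that ring with N9 as the pivot. It reasoned that the lone pairs of the hydroxyl oxygens would ease the loss of N7 from C3. It thought that the lone pair on N9 would help build the new double bond. It judged C1 a reasonable target for N7 as the electrophilic carbon of the imine. It argued that the ring geometry would force poor overlap at C1. The forecaster concluded that four-centre shifts should cost energy, and that the help at C3 should pay back part of it. The forecaster inferred a figure for the barrier from that balance. It assumed that bond breaking and bond forming would run nearly synchronously. The two partial bonds should then be of similar length. It expected C3-N7 to be the slightly shorter one. The transition state should lie centrally along the path.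

Now I go to the calculation. The level is ωB97M-V/def2-TZVP//B3LYP-D3(BJ)/def2-SVP in the gas phase and the energies are given in electronic energy, unless something else is named; a barrier is counted from the minimum at the reactant end of the path. My first check is that I have a genuine saddle point. The structure between the two ends has a single imaginary frequency of 525i cm-1. Next question: how high is it? The calculation finds a 46.6 kcal/mol barrier in electronic energy above the minimum at the reactant end of the path at ωB97M-V/def2-TZVP//B3LYP-D3(BJ)/def2-SVP in the gas phase. The blind forecast of 38.0 kcal/mol for the barrier in electronic energy above the minimum at the reactant end of the path at ωB97M-V/def2-TZVP//B3LYP-D3(BJ)/def2-SVP in the gas phase lies 8.6 kcal/mol under the calculated value. I move on to the far end of the path. Next comes a reaction energy of -15.7 kcal/mol in electronic energy between the minima at the two ends of the path at ωB97M-V/def2-TZVP//B3LYP-D3(BJ)/def2-SVP in the gas phase.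

I take the bonds one at a time. The new bond comes up for inspection now. The path ends with N7-C1 measuring 1.49 Å at the product end of the path. The saddle point has N7-C1 measuring 1.91 Å at the transition state. The forecast of 2.05 Å for N7-C1 is 0.14 Å longer than the calculated value and counts as a hit. I turn to the bond that breaks. The reactant end has C3-N7 measuring 1.44 Å at the reactant end of the path. The saddle point shows C3-N7 measuring 1.56 Å at the transition state. The forecast of 1.95 Å for C3-N7 is 0.39 Å longer than the calculated value. The two partial bonds differ more in length than the forecaster expected.

Lengths are done, and I want electrons next. The charges are IAO charges and the bond orders are of Wiberg's kind, in the IAO basis, at B3LYP-D3(BJ)/def2-SVP. I look at the two ends of the new bond. The path opens with N7 with a charge of -0.41 e at the reactant end of the path and C1 with a charge of 0.07 e. The saddle point has N7 with a charge of -0.28 e at the transition state and C1 with a charge of 0.20 e.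

What moves across the saddle? Of the stretching of the two forming and breaking bonds in the imaginary mode, N7-C1 makes up 98%. What does the path look like as a whole? The path runs in two stages through a single transition state, with no minimum between them.

One question remains: how far along is the saddle point? The optimised structure has an N7-C1 bond order of 0.51 at the transition state and a C3-N7 bond order of 0.82. Inside the ring I also find a C1-N9 bond order of 1.33 and a C3-N9 bond order of 1.14. N7-C1 has made 53% of its change in bond order, and C3-N7 has made 18% of its change in bond order. The step is less synchronous than the forecaster assumed, with bond forming ahead of bond breaking. The two forming and breaking bonds have made 35% of their change in bond order on average. The blind forecast that the transition state would be central does not hold: the saddle point is early.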